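Look at the two molecules with me, and start where the forecaster started. The forecaster thought at once of the small ring in which everything would have to happen. Read it off the drawing yourself: `C[CH:4]=O.C/[CH:8]=[CH:9]\N>>C[C:4](=O)[CH:9](N)[CH2:8]C`. The bond C4-H4 breaks, H4-C8 forms and C4-C9 forms, and C9-C8 drops to a single bond. The reacting atoms C4, H4, C8 and C9 make up a ring of four atoms.

What did the forecaster make of that ring? The forecaster reasoned that four centres would give poor orbital overlap. It reasoned that the hydrogen would have to bridge two carbons while the acyl carbon bends and attacks. A step of this sort should therefore be costly, in the forecaster's view.

Would the substituents help? The forecaster thought that they would not help much. It reasoned that the amino group on C9 would push electron density onto C8, the carbon that has to take up H4. The forecaster pictured H4 as leaving with partly hydridic character, so that its delivery to C8 would be electronically mismatched. The forecaster argued that the acyl carbon would want the nucleophilic end of the alkene and would instead have to bond to C9. The methyl group on C8 was expected to bring no electronic benefit. The forecaster assumed that the nitrogen lone pair could steady whatever positive character might develop at C9, and that this would keep the cost from climbing further.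

And the geometry? The forecaster expected a roughly synchronous passage. The hydrogen should sit close to midway between its two carbons. The new carbon-carbon bond should be substantially made, and both new bonds were expected to be still stretched. From this the forecaster concluded that the transition state would be central.

Now to the calculation, and names come before anything else: partner A is `C[CH:4]=O`, which bears C4 and H4, and partner B is `C/[CH:8]=[CH:9]\N`, which bears C8 and C9. You need a convention before you hear an energy, and here it is: barriers are counted from the complex of the two partners; unless something else is named they are given in electronic energy, in the gas phase, at ωB97M-V/def2-TZVP//B3LYP-D3(BJ)/def2-SVP. How high is the climb? The saddle point stands on a 52.3 kcal/mol barrier in electronic energy above the complex of the two partners at ωB97M-V/def2-TZVP//B3LYP-D3(BJ)/def2-SVP in the gas phase. On that height, the blind forecast of 48.0 kcal/mol for the barrier in electronic energy above the complex of the two partners at ωB97M-V/def2-TZVP//B3LYP-D3(BJ)/def2-SVP in the gas phase came out 4.3 kcal/mol too low.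

Where are the atoms at the top? Take the travelling hydrogen: the optimised structure has H4-C8 at 1.63 Å at the transition state. The forecast of 1.45 Å for H4-C8 came out 0.18 Å too short. Turn then to the carbon-carbon contact, which the calculation finds as C4-C9 at 1.72 Å. For this second distance, the forecast of 2.10 Å for C4-C9 came out 0.38 Å too long.

How far have the bonds come? You need one more convention: by bond order is meant the Wiberg bond order in the IAO basis, by charge the IAO charge, at B3LYP-D3(BJ)/def2-SVP. Bond by bond, C4-C9 has covered 70% of the way to its product bond order at the transition state, whereas H4-C8 has covered 25% of the way to its product bond order. For the bond that is given up, C4-H4 has covered 31% of the way to its product bond order. The passage is thus less synchronous than the forecaster expected, with C4-C9 running ahead of the hydrogen transfer. Over the whole set, the three forming and breaking bonds have made 42% of their change in bond order on average. As to the place of the saddle point on the path, the blind forecast that the transition state would be central holds: the transition state is central.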